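`c1cncc([N+:8](=[CH2:6])[CH-:4]/[CH:2]=[CH:10]\[CH3:5])c1>>c1cncc([N:8]([CH3:6])/[CH:4]=[CH:2]\[CH:10]=[CH2:5])c1`

`O=[N+]([O-])c1ccc([N+:8](=[CH2:6])[CH-:4]/[CH:2]=[CH:10]\[CH3:5])cc1>>O=[N+]([O-])c1ccc([N:8]([CH3:6])/[CH:4]=[CH:2]\[CH:10]=[CH2:5])cc1`

One class holds both reactions shown: taken from left to right as drawn, either one is a [1,6] shift of hydrogen from a methyl group, cis to the dipole on the far carbon of the vinyl group, to the methylene end of a vinyl azomethine ylide, giving an N-methyl-1-aminodiene.

Both reactions share one labelled skeleton: in the 3-pyridyl member and the 4-nitrophenyl member alike, N8 carries C6 and C4, and a chain runs from C4 through C2 and C10 to C5. On the left-hand side of each, N8 bears a formal positive charge and a double bond to the methylene carbon C6, C4 bears a formal negative charge, and C5 is a methyl carbon holding H5. On the right-hand side stands a neutral aminodiene: C6 is a methyl carbon holding the former H5, C5 is the terminal methylene carbon of the diene, and N8 and C4 carry no formal charge. H5-C6 forms. H5-C5 breaks. C5-C10 rises to a double bond. C2-C4 rises to a double bond. C10-C2 drops to a single bond. N8-C6 drops to a single bond.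

The one group changed is the group on N8: a 3-pyridyl ring in the one member, a 4-nitrophenyl ring in the other. On each side of each reaction, that ring stands on N8, an atom whose bonds change, through one ring carbon. In the 3-pyridyl member, the ring nitrogen lies two ring bonds from that carbon. In the 4-nitrophenyl member, the nitro group stands on the ring carbon opposite it.

A reaction energy is, for both members, the difference between the reactant and the product, each at its lowest located minimum, left-hand side subtracted from right-hand side; two reaction energies within 1.0 kcal/mol of each other are too close to call; otherwise the more negative one is named as the lower; neither the kind of energy nor the medium changes: each number is an electronic reaction energy in the gas phase; structures are not part of the comparison: reactants and products are those optimised at B3LYP-D3(BJ)/def2-SVP for both levels.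

At B3LYP-D3(BJ)/def2-SVP, -26.1 kcal/mol is computed as the reaction energy of the 3-pyridyl member, -30.3 kcal/mol as that of the 4-nitrophenyl member: the 4-nitrophenyl member is lower in reaction energy by 4.2 kcal/mol.

The 3-pyridyl member has a reaction energy of -29.7 kcal/mol at ωB97M-V/def2-TZVP, the 4-nitrophenyl member one of -34.4 kcal/mol; the 4-nitrophenyl member's reaction energy is the lower of the two, by 4.7 kcal/mol.

Run the 4-nitrophenyl member's reaction forwards and the 3-pyridyl member's backwards, on paper: the energy of that exchange is the 4-nitrophenyl member's reaction energy less the 3-pyridyl member's.

Putting ωB97M-V/def2-TZVP in place of B3LYP-D3(BJ)/def2-SVP shifts the 3-pyridyl member's reaction energy by -3.6 kcal/mol and the 4-nitrophenyl member's by -4.1 kcal/mol; the difference was -4.2 kcal/mol and becomes -4.7 kcal/mol: a change of 0.5 kcal/mol.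

For 58 counted pairs from 63 reactions of the class, the median sizes are 4.7 kcal/mol for the shift of a reaction energy and 0.6 kcal/mol for the change of a difference; in eight pairs out of ten the change stays at 1.1 kcal/mol or less; a lower member can be named at B3LYP-D3(BJ)/def2-SVP in 51 pairs: at ωB97M-V/def2-TZVP the same member is lower in 48, the other in none, and the call is too close in 3; the pairs counted for the class include this pair.

On a further pair from this class, no correction is applied: the difference at B3LYP-D3(BJ)/def2-SVP is taken over at ωB97M-V/def2-TZVP, and eight times out of ten that misses by 1.1 kcal/mol or less; in 48 of the 51 ranked pairs the lower member stays the same; for a single reaction energy the median shift is 4.7 kcal/mol: at least twice a difference's 0.6 kcal/mol; the 1.1 kcal/mol reflects how the differences scatter, not how accurate either level is.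

This pair's own difference changes by 0.5 kcal/mol between the two settings, within the rule's 1.1 kcal/mol; the 4-nitrophenyl member stays the lower member, at B3LYP-D3(BJ)/def2-SVP and at ωB97M-V/def2-TZVP.

How often such an estimate holds was counted on some computed cases of the class; for further cases it may hold less often.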